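Start with the groups around the reacting atoms. In the diene `[CH2:2]=[CH:4][C:5](=[CH2:1])C` the two methylene ends are C1 and C2. C5, next to C1, carries a methyl group, while C4, next to C2, carries only hydrogen. In the second molecule, `CN1C(=O)[CH:7]=[CH:8]C1=O`, C7 and C8 are joined by a double bond inside a five-membered ring, and each of them sits beside a carbonyl group of the imide.

Which bonds must change? C2-C7 forms and C1-C8 forms. C2-C4, C5-C1 and C7-C8 each drop to a single bond, and C4-C5 rises to a double bond. The reacting atoms form a ring of six at the exo transition state, and the product is `CC1=CC[C@H]2C(=O)N(C)C(=O)[C@H]2C1`.

How high would one place the saddle point from the structures alone? The forecaster reasoned that the two carbonyl groups pull electron density from C7 and C8, while the methyl group on C5 should push density into the diene. It reasoned that partners paired in this way should meet a low barrier for a thermal cycloaddition. The forecaster thought that the exo approach would cost something extra.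

What of the energy released? The forecaster argued that trading two pi bonds for two sigma bonds should release much energy, and that the fused product would carry no penalty from its rings.

An energy needs a convention: unless something else is named, an energy here is an electronic energy at ωB97M-V/def2-TZVP on geometries from B3LYP-D3(BJ)/def2-SVP in the gas phase, and a barrier is counted from the separated molecules. For the exo saddle point the calculation finds a 15.4 kcal/mol barrier in electronic energy above the separated molecules at ωB97M-V/def2-TZVP//B3LYP-D3(BJ)/def2-SVP in the gas phase. The blind forecast of 17.0 kcal/mol for the barrier in electronic energy above the separated molecules at ωB97M-V/def2-TZVP//B3LYP-D3(BJ)/def2-SVP in the gas phase lies 1.6 kcal/mol over the calculated value and counts as a hit.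

On the energy of the whole step, the blind forecast of -41.0 kcal/mol for the reaction energy in electronic energy between the separate, relaxed molecules of the two sides at ωB97M-V/def2-TZVP//B3LYP-D3(BJ)/def2-SVP in the gas phase lies 8.9 kcal/mol over the calculated value.

From where else can the count start? The two partners form a complex on the way in, and the same saddle point then shows an 18.8 kcal/mol barrier in electronic energy above the complex of the two partners at ωB97M-V/def2-TZVP//B3LYP-D3(BJ)/def2-SVP in the gas phase.

What do other levels make of the same geometries? Set side by side, the barrier in electronic energy above the separated molecules in the gas phase, always with the saddle point and the minima on both sides as optimised at B3LYP-D3(BJ)/def2-SVP, comes to 8.8 kcal/mol at B3LYP-D3(BJ)/def2-SVP, 14.8 kcal/mol at M06-2X/def2-TZVP, 7.0 kcal/mol at PBE0-D3(BJ)/def2-SVP, 16.3 kcal/mol at ωB97X-D/def2-TZVP and 15.4 kcal/mol at ωB97M-V/def2-TZVP.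

What does a surrounding medium do? For the weakly polar model, going from the gas phase to a conductor-like polarizable continuum model of toluene at B3LYP-D3(BJ)/def2-SVP, in electronic energy, moves the barrier, counted from the separated molecules, by 0.1 kcal/mol, which counts as about the same. For the polar one, going from the gas phase to a conductor-like polarizable continuum model of acetonitrile at B3LYP-D3(BJ)/def2-SVP, in electronic energy, moves the barrier, counted from the separated molecules, by 0.3 kcal/mol, which counts as about the same.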